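The ring of atoms in which the bonds change is, at the saddle point of `C[N:3](O)[CH2:2][C:5](N)(O)[OH:7]>>C[N:3](O)[C:5](N)(O)[CH2:2][OH:7]`, a ring of four atoms: C2, N3, C5 and O7. The steps classed with this one are steps that start from one molecule, taken from two public data sets and computed anew; they share one pattern of bonds with it: a carbon-nitrogen bond forms, a carbon-oxygen bond forms, a carbon-nitrogen bond breaks and a carbon-oxygen bond breaks. The sorting looks at the changing bonds and at which of them share an atom, at nothing beyond in the molecule; the members hold up to 9 non-hydrogen atoms.

The reactant is an open chain, and neither it nor the product carries a formal charge as drawn. Its nitrogen N3 is a tertiary centre bearing a methyl group, a hydroxyl group and the methylene carbon C2. C2 is bonded directly to C5, a saturated carbon that also bears an amino group and two hydroxyl groups. The oxygen of one of these hydroxyl groups is O7, and this oxygen keeps its hydrogen in the drawn product. Of the four bonds that change, C2-N3 and C5-O7 are present in the reactant, and each of them breaks. C5-N3 and C2-O7 are absent from the reactant, and each of them forms. In the product, C5 bears N3, the amino group, the remaining hydroxyl group and C2, which gives it two nitrogen neighbours and one oxygen neighbour. C2 is now a methylene carbon bearing the hydroxyl group of O7, and its one heteroatom neighbour is this oxygen.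

One level throughout, B3LYP-D3(BJ)/def2-SVP, geometries and harmonic frequencies included; 298.15 K, an ideal gas at 1 atm; in this class one molecule passes through the saddle point; each barrier is taken from the minimum at the reactant end of the path. From electronic to Gibbs free energy a barrier adds three changes: zero-point energy, thermal enthalpy, and entropy times minus the temperature. In electronic energy the barrier is 91.2 kcal/mol, in free energy 86.1 kcal/mol: this step's correction comes to -5.1 kcal/mol. The entropy term alone comes to -1.3 kcal/mol: a single molecule keeps its translation and nearly all its rotation on the way to the saddle point. -4.1 kcal/mol is the median correction over 104 of the class's steps, and -5.5 kcal/mol to -2.4 kcal/mol holds four in five of them; the step told here lies inside that range. A margin of 1.7 kcal/mol around the electronic barrier less 4.1 kcal/mol took in at least four in five of these steps: keep it for a further step. What the median correction gives here, 87.1 kcal/mol, misses the computed 86.1 kcal/mol by 1.0 kcal/mol: inside the margin.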